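`O=[C:9]=[C:3](F)F.C[C:8]#[C:1]C#N`

Start with the four reacting carbons. In the first molecule, C9 carries the oxygen and is doubly bonded to C3, and C3 carries two fluorine atoms. In the second, C1 and C8 are joined by a triple bond, with the cyano group on C1 and a methyl group on C8. Here is the step as drawn: `O=[C:9]=[C:3](F)F.C[C:8]#[C:1]C#N>>C[C:8]1=[C:1](C#N)[C:9](=O)[C:3]1(F)F`.

The step drawn here, read from left to right, is a [2+2] cycloaddition of a ketene with an alkyne to a cyclobutenone.

Which bonds must change? Two new bonds are drawn, C3-C8 and C9-C1. C3-C9 drops to a single bond, and C1-C8 is triple on the left and double on the right. The product carries a ring of four carbon atoms.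

What is open here? How high is the saddle point on the way to that ring? And when you hear "the barrier" of this one saddle point, how many different numbers can that phrase stand for?

You need a convention to begin with: energies are given in electronic energy at ωB97M-V/def2-TZVP//B3LYP-D3(BJ)/def2-SVP in the gas phase and a barrier is counted from the separated molecules, unless something else is named. For this step, the calculation finds a barrier of 13.8 kcal/mol above the separated molecules, in electronic energy at ωB97M-V/def2-TZVP//B3LYP-D3(BJ)/def2-SVP in the gas phase.

Now walk from one kind of energy to the next. Zero-point energy is the vibrational energy that a molecule keeps even in its lowest vibrational state. With that term included, the same saddle point has a barrier of 14.1 kcal/mol above the separated molecules, in electronic energy with zero-point energy at ωB97M-V/def2-TZVP//B3LYP-D3(BJ)/def2-SVP in the gas phase. Enthalpy comes next, with a barrier of 13.7 kcal/mol above the separated molecules, in enthalpy at ωB97M-V/def2-TZVP//B3LYP-D3(BJ)/def2-SVP in the gas phase.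

And free energy? Here you meet a barrier of 24.7 kcal/mol above the separated molecules, in free energy (harmonic, 1 atm) at ωB97M-V/def2-TZVP//B3LYP-D3(BJ)/def2-SVP in the gas phase. Change the treatment of the low modes and you read a barrier of 25.5 kcal/mol above the separated molecules, in free energy (low modes after Grimme, 1 atm) at ωB97M-V/def2-TZVP//B3LYP-D3(BJ)/def2-SVP in the gas phase.

What about the standard state? The harmonic treatment now gives a barrier of 22.9 kcal/mol above the separated molecules, in free energy (harmonic, 1 M) at ωB97M-V/def2-TZVP//B3LYP-D3(BJ)/def2-SVP in the gas phase. The low-mode treatment gives a barrier of 23.6 kcal/mol above the separated molecules, in free energy (low modes after Grimme, 1 M) at ωB97M-V/def2-TZVP//B3LYP-D3(BJ)/def2-SVP in the gas phase.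

Now keep the geometries fixed and vary only the level of theory. One set of structures, the saddle point and the minima on both sides as optimised at B3LYP-D3(BJ)/def2-SVP, gives a barrier in electronic energy above the separated molecules in the gas phase of 9.5 kcal/mol at B3LYP-D3(BJ)/def2-SVP, 11.3 kcal/mol at B3LYP-D3(BJ)/def2-TZVP, 11.9 kcal/mol at M06-2X/6-31G(d), 7.5 kcal/mol at PBE0-D3(BJ)/def2-SVP and 13.8 kcal/mol at ωB97M-V/def2-TZVP. How does each level stand against the one that produced the geometries? With B3LYP-D3(BJ)/def2-SVP as the reference, B3LYP-D3(BJ)/def2-TZVP//B3LYP-D3(BJ)/def2-SVP gives a barrier, counted from the separated molecules, that is 1.8 kcal/mol higher, in electronic energy in the gas phase. Next, with B3LYP-D3(BJ)/def2-SVP as the reference, M06-2X/6-31G(d)//B3LYP-D3(BJ)/def2-SVP gives a barrier, counted from the separated molecules, that is 2.4 kcal/mol higher, in electronic energy in the gas phase. And then, with B3LYP-D3(BJ)/def2-SVP as the reference, PBE0-D3(BJ)/def2-SVP//B3LYP-D3(BJ)/def2-SVP gives a barrier, counted from the separated molecules, that is 2.0 kcal/mol lower, in electronic energy in the gas phase.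

Where does the step lead? The step has a reaction energy that comes to -68.0 kcal/mol between the minima at the two ends of the path, in electronic energy at ωB97M-V/def2-TZVP//B3LYP-D3(BJ)/def2-SVP in the gas phase. The same path has a reaction energy that comes to -64.2 kcal/mol between the minima at the two ends of the path, in electronic energy at B3LYP-D3(BJ)/def2-SVP in the gas phase.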